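In `N#C[C:1]1=[C:4](C#N)[C@@:2]2(c3ccoc3)[CH:8]=[CH:3][C@@H:6]1[CH2:7][CH2:5]2>>N#C[c:1]1[c:4](C#N)[c:2](-c2ccoc2)[cH:8][cH:3][cH:6]1.[CH2:7]=[CH2:5]`, the reactant is a bicycle with two bridgehead carbons: C2 carries a furan ring and C6 a hydrogen. Three bridges of two carbons each link these bridgeheads: C4 and C1, C8 and C3, C5 and C7. Next to C2 stands C4 and next to C6 stands C1; each of these two carbons carries a cyano group, and C4 and C1 are joined by a double bond. A second double bond joins C8 and C3, with C8 bonded to C2 and C3 bonded to C6. The third bridge holds the methylene carbons, with C5 on C2 and C7 on C6. Two bonds break as drawn, C2-C5 and C6-C7, one at each bridgehead, and C7-C5 rises to a double bond. The carbons C1, C4, C2, C8, C3 and C6 remain as the ring of `N#C[c:1]1[cH:6][cH:3][cH:8][c:2](-c2ccoc2)[c:4]1C#N`, where the two cyano groups and the furan ring stand on the neighbouring carbons C1, C4 and C2, and C7 and C5 leave as `C=C`. As drawn, from left to right, this step is a retro-Diels-Alder loss of an alkene from a bicyclooctadiene to an arene.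

The drawing leaves two matters for the calculation: where on the path the transition state lies, and how much energy the passage over it costs. What follows is electronic energy at B3LYP-D3(BJ)/def2-SVP in the gas phase wherever nothing else is named, with each barrier counted from the minimum at the reactant end of the path. The bond orders are of Wiberg's kind, in the IAO basis and the charges are IAO charges. Along the path the bonds change in one stage. The two bonds to watch are C2-C5 and C6-C7, which join the bridgeheads to the methylene carbons: at 2% of the stretch of the path in which the bonds change the electronic energy at B3LYP-D3(BJ)/def2-SVP in the gas phase is 6.0 kcal/mol above the minimum at the reactant end of the path, with C2-C5 at 1.76 Å (bond order 0.84), C6-C7 at 1.61 Å (0.92). C2 and C6 each lose a bond along this path, and C5 and C7 end up joined to each other and to hydrogen alone.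

Where does the transition state lie? The transition state comes at 45% of the stretch of the path in which the bonds change. Judged by how far the bond changes have come, the transition state is central. How high does the transition state stand? For the climb to it, the calculation gives a barrier of 25.7 kcal/mol in electronic energy above the minimum at the reactant end of the path at B3LYP-D3(BJ)/def2-SVP in the gas phase. Beside it stands a barrier of 32.8 kcal/mol in electronic energy above the minimum at the reactant end of the path at ωB97M-V/def2-TZVP//B3LYP-D3(BJ)/def2-SVP in the gas phase.

Past the transition state, attention returns to C5 and C7 and their links to the bridgeheads. At 97% of the stretch of the path in which the bonds change the electronic energy at B3LYP-D3(BJ)/def2-SVP in the gas phase is 6.2 kcal/mol above the minimum at the reactant end of the path, with C2-C5 at 2.63 Å (bond order 0.05), C6-C7 at 2.58 Å (0.06). At 97% of that stretch the path is not yet at its end: the energy there lies 13.8 kcal/mol above the minimum at the product end of the path. Across the step the calculation finds a reaction energy of -7.6 kcal/mol in electronic energy between the minima at the two ends of the path at B3LYP-D3(BJ)/def2-SVP in the gas phase.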